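`Fc1cccc([N:5]=[N+:3]=[N-:1])c1.C/[CH:4]=[CH:9]/[N+](=O)[O-]`

At the reactant end of the path stand two partners, an azide and an alkene, with N5-C9 and N1-C4 still to come. The reaction as drawn is `Fc1cccc([N:5]=[N+:3]=[N-:1])c1.C/[CH:4]=[CH:9]/[N+](=O)[O-]>>C[C@H:4]1[N:1]=[N:3][N:5](c2cccc(F)c2)[C@@H:9]1[N+](=O)[O-]`. The step drawn here, read from left to right, is a 1,3-dipolar cycloaddition of an azide to an alkene.

Read the azide along its chain. N5 carries the benzene ring, which has a fluorine meta to the azide group; N3 stands in the middle of the chain with the formal positive charge; N1 is the terminal nitrogen with the formal negative charge. Read the alkene along its double bond. C4 carries the methyl group, C9 carries the nitro group, and each of the two carbons carries one hydrogen.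

The product joins the two partners at both ends of the azide chain. N5 is bonded to C9 and N1 to C4, and these are the two new bonds. The ring that results holds five atoms. Going round it from C4, the drawing runs to N1, N3, N5, C9 and back to C4. N5-N3 drops to a single bond, and C9-C4 drops to a single bond. In the ring, N1 and N3 are neutral and joined by a double bond, N5 still bears the benzene ring, C4 the methyl group and C9 the nitro group.

The drawing says that much. What it leaves open is the place of the transition state on the path, its height, and how far the new bonds have come there. Where on the path does the transition state lie? The transition state comes at 46% of the stretch of the path in which the bonds change.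

The energies and bonds at that place need their terms. Here the level is B3LYP-D3(BJ)/def2-SVP in the gas phase, energies are told in electronic energy and a barrier is measured from the complex of the two partners, save where something else is named. By bond order is meant the Wiberg bond order in the IAO basis. What do the energy and the bonds N5-C9 and N1-C4 show at that place? 46% of the way along the stretch of the path in which the bonds change, the electronic energy at B3LYP-D3(BJ)/def2-SVP in the gas phase lies 20.0 kcal/mol above the complex of the two partners; N5-C9 measures 2.12 Å (bond order 0.33), N1-C4 measures 2.02 Å (0.43).

How high is the barrier? The calculation arrives at a barrier that comes to 20.0 kcal/mol above the complex of the two partners, in electronic energy at B3LYP-D3(BJ)/def2-SVP in the gas phase. Beside it stands a barrier that comes to 24.7 kcal/mol above the complex of the two partners, in electronic energy at ωB97M-V/def2-TZVP//B3LYP-D3(BJ)/def2-SVP in the gas phase.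

How far have the two forming bonds come at the transition state? The two forming bonds have made 38% of their change in bond order at the transition state, on average: by that measure (under 40% early, over 60% late) it is early; where it lies on the way, in per cent of the stretch, is another measure. Along the path the bonds change in one stage.

Now look again at N5-C9 and N1-C4. 97% of the way along the stretch of the path in which the bonds change, the electronic energy at B3LYP-D3(BJ)/def2-SVP in the gas phase lies 9.2 kcal/mol below the complex of the two partners; N5-C9 measures 1.58 Å (bond order 0.92), N1-C4 measures 1.52 Å (0.95). The path goes on beyond the point at 97% of that stretch: the energy there is still 11.3 kcal/mol above the minimum at the product end of the path. The calculation gives a reaction energy of -20.5 kcal/mol between the minima at the two ends of the path, in electronic energy at B3LYP-D3(BJ)/def2-SVP in the gas phase.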